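`O=[C:7]1[C@H:11]2[CH:1]=[C:6](F)[C@@H:4]([O:8]1)[CH:2]=[CH:5]2`

Only one group separates the two reactions: C2 carries a hydrogen in `O=[C:7]1[C@H:11]2[CH:1]=[C:6](F)[C@@H:4]([O:8]1)[CH:2]=[CH:5]2` and a 2-thienyl group in `O=[C:7]1[C@H:11]2[CH:1]=[C:6](F)[C@@H:4]([O:8]1)[C:2](c1cccs1)=[CH:5]2`. Everything else is shared, including the fluorine on C6. Each molecule contains a ring of six carbon atoms, C11, C1, C6, C4, C2 and C5, with double bonds drawn at C1-C6 and C2-C5, and a bridge of C7 and O8 spans C4 and C11. The reaction of the hydrogen member, `O=[C:7]1[C@H:11]2[CH:1]=[C:6](F)[C@@H:4]([O:8]1)[CH:2]=[CH:5]2>>O=[C:7]=[O:8].F[c:6]1[cH:1][cH:11][cH:5][cH:2][cH:4]1`, removes that bridge as carbon dioxide: C11-C7 breaks and C4-O8 breaks, and the carbon ring emerges as a benzene ring. The 2-thienyl member, `O=[C:7]1[C@H:11]2[CH:1]=[C:6](F)[C@@H:4]([O:8]1)[C:2](c1cccs1)=[CH:5]2>>O=[C:7]=[O:8].F[c:6]1[cH:1][cH:11][cH:5][c:2](-c2cccs2)[cH:4]1`, does the same and keeps its thienyl ring on C2. C2 is the end of neither breaking bond. It is bonded to C4, an atom that loses a bond, and it reaches C11, the other such atom, through C5. So the group stands next to an atom that loses a bond.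

What happens to the barrier when a thienyl ring stands on that atom? How do C4-O8 and C11-C7 compare at the transition state in the two members? Where does each reaction end? Energies are given in electronic energy at ωB97M-V/def2-TZVP//B3LYP-D3(BJ)/def2-SVP in the gas phase, unless something else is named, and a barrier is counted from the reactant at its lowest located minimum. For the barrier itself, from the hydrogen member to the 2-thienyl member the barrier in electronic energy above the reactant at its lowest located minimum at ωB97M-V/def2-TZVP//B3LYP-D3(BJ)/def2-SVP in the gas phase goes up by 1.5 kcal/mol, from 19.8 kcal/mol to 21.3 kcal/mol.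

The two transition states are now taken in turn. The bond orders are of Wiberg's kind, in the IAO basis, at B3LYP-D3(BJ)/def2-SVP. The group stands beside C4. The bond to ask about is C4-O8, and then C11-C7. C4-O8 is further along than C11-C7 at the transition state of the hydrogen member, and C4-O8 is further along than C11-C7 at the transition state of the 2-thienyl member. On the position of the saddle point along the path, the transition state is early in both members. Set side by side, the two members are about the same in the mean share of their change in bond order that the two breaking bonds have made, the share of its change in bond order that C11-C7 has made, the share of its change in bond order that C4-O8 has made and the synchronicity, all at the transition state.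

Both reactions end in carbon dioxide and a fluorinated benzene ring, and the energy of that end point is the remaining comparison. Here the reaction energy in electronic energy between the separate, relaxed molecules of the two sides at ωB97M-V/def2-TZVP//B3LYP-D3(BJ)/def2-SVP in the gas phase for the 2-thienyl member, -46.5 kcal/mol, is higher than that for the hydrogen member, -48.6 kcal/mol. The level used for the geometries has its own pair of barriers: the barrier in electronic energy above the reactant at its lowest located minimum at B3LYP-D3(BJ)/def2-SVP in the gas phase for the hydrogen member, 15.0 kcal/mol, is lower than that for the 2-thienyl member, 16.9 kcal/mol.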